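Five reacting atoms form the ring of the transition state in `N#Cc1ccc([N:9]=[N+:2]=[N-:3])cc1.NC(=O)[CH:8]=[CH2:7]>>N#Cc1ccc([N:9]2[N:2]=[N:3][CH2:7][C@@H:8]2C(N)=O)cc1`: N9, N2 and N3 come from `N#Cc1ccc([N:9]=[N+:2]=[N-:3])cc1`, and C8 and C7 come from `[CH2:7]=[CH:8]C(N)=O`. The step drawn here, read from left to right, is a 1,3-dipolar cycloaddition of an azide to an alkene. Two bonds form, N9-C8 and N3-C7. The bond C8-C7 drops to a single bond, and so does N9-N2. The ring bearing the cyano group stands on N9, the amide group stands on C8, and C7 is the methylene end of the alkene. The transition state is s-trans: the non-reacting carbonyl group on C8 has its oxygen on the side of its bond to C8 away from the double bond C8-C7.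

How high is the barrier of this step? Which number does the word barrier refer to, once thermal terms enter? How far does that number move with the level of theory, and how far with a continuum solvent?

A convention comes before any number: what follows is electronic energy at ωB97M-V/def2-TZVP on geometries from B3LYP-D3(BJ)/def2-SVP in the gas phase wherever nothing else is named, with each barrier counted from the separated molecules. The bare electronic energy is the starting point, and the calculation finds a barrier of 17.8 kcal/mol in electronic energy above the separated molecules at ωB97M-V/def2-TZVP//B3LYP-D3(BJ)/def2-SVP in the gas phase. Zero-point energy is the vibrational energy that a molecule retains even in its lowest vibrational state. With that term included, the saddle point has a barrier of 19.1 kcal/mol in electronic energy with zero-point energy above the separated molecules at ωB97M-V/def2-TZVP//B3LYP-D3(BJ)/def2-SVP in the gas phase. Enthalpy is the next kind of energy, and here the step shows a barrier of 18.5 kcal/mol in enthalpy above the separated molecules at ωB97M-V/def2-TZVP//B3LYP-D3(BJ)/def2-SVP in the gas phase. The move to free energy brings a barrier of 31.6 kcal/mol in free energy (harmonic, 1 atm) above the separated molecules at ωB97M-V/def2-TZVP//B3LYP-D3(BJ)/def2-SVP in the gas phase. A separate treatment of the low modes gives a barrier of 32.7 kcal/mol in free energy (low modes after Grimme, 1 atm) above the separated molecules at ωB97M-V/def2-TZVP//B3LYP-D3(BJ)/def2-SVP in the gas phase. The standard state is the remaining choice among the kinds of energy. The harmonic treatment then gives a barrier of 29.7 kcal/mol in free energy (harmonic, 1 M) above the separated molecules at ωB97M-V/def2-TZVP//B3LYP-D3(BJ)/def2-SVP in the gas phase. The low-mode treatment gives a barrier of 30.8 kcal/mol in free energy (low modes after Grimme, 1 M) above the separated molecules at ωB97M-V/def2-TZVP//B3LYP-D3(BJ)/def2-SVP in the gas phase.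

The geometries now stay fixed while the level of theory is varied. The barrier in electronic energy above the separated molecules in the gas phase, always with the saddle point and the minima on both sides as optimised at B3LYP-D3(BJ)/def2-SVP, comes to 10.6 kcal/mol at B3LYP-D3(BJ)/def2-SVP, 10.4 kcal/mol at PBE0-D3(BJ)/def2-SVP, 15.1 kcal/mol at ωB97X-D/def2-SVP, 19.3 kcal/mol at ωB97X-D/def2-TZVP and 17.8 kcal/mol at ωB97M-V/def2-TZVP. Each alternative can then be placed beside the level of the geometry itself. Set against B3LYP-D3(BJ)/def2-SVP, PBE0-D3(BJ)/def2-SVP//B3LYP-D3(BJ)/def2-SVP moves the barrier, counted from the separated molecules, by 0.2 kcal/mol, which counts as about the same, both in electronic energy in the gas phase. In a second comparison, set against B3LYP-D3(BJ)/def2-SVP, ωB97X-D/def2-SVP//B3LYP-D3(BJ)/def2-SVP raises the barrier, counted from the separated molecules, by 4.5 kcal/mol, both in electronic energy in the gas phase. In a third comparison, set against B3LYP-D3(BJ)/def2-SVP, ωB97X-D/def2-TZVP//B3LYP-D3(BJ)/def2-SVP raises the barrier, counted from the separated molecules, by 8.7 kcal/mol, both in electronic energy in the gas phase.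

Two continuum models and two solvents complete the series. Going from the gas phase to a conductor-like polarizable continuum model of acetonitrile at B3LYP-D3(BJ)/def2-SVP, in electronic energy, raises the barrier, counted from the separated molecules, by 2.3 kcal/mol, while going from the gas phase to the SMD (solvation model based on density) continuum model of acetonitrile at B3LYP-D3(BJ)/def2-SVP, in electronic energy, moves the barrier, counted from the separated molecules, by 0.6 kcal/mol, which counts as about the same. The remaining pair concerns the other solvent: going from the gas phase to a conductor-like polarizable continuum model of toluene at B3LYP-D3(BJ)/def2-SVP, in electronic energy, raises the barrier, counted from the separated molecules, by 1.3 kcal/mol, and going from the gas phase to the SMD (solvation model based on density) continuum model of toluene at B3LYP-D3(BJ)/def2-SVP, in electronic energy, moves the barrier, counted from the separated molecules, by 0.3 kcal/mol, which counts as about the same.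

Where does the step lead? The drawn product `N#Cc1ccc([N:9]2[N:2]=[N:3][CH2:7][C@@H:8]2C(N)=O)cc1` holds N9, N2, N3, C7 and C8 in one ring. The step has a reaction energy in electronic energy between the minima at the two ends of the path at B3LYP-D3(BJ)/def2-SVP in the gas phase that comes to -24.1 kcal/mol. The path ends with a reaction energy in electronic energy between the minima at the two ends of the path at ωB97M-V/def2-TZVP//B3LYP-D3(BJ)/def2-SVP in the gas phase that comes to -28.4 kcal/mol.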